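`CC(C)[N:5]=[N+:1]=[N-:2].C[C:6](C)=[CH2:7]>>CC(C)[N:5]1[N:1]=[N:2][C:6](C)(C)[CH2:7]1`

`C[N:5]=[N+:1]=[N-:2].C[C:6](C)=[CH2:7]>>C[N:5]1[N:1]=[N:2][C:6](C)(C)[CH2:7]1`

Taken from left to right as drawn, each of the two reactions is a 1,3-dipolar cycloaddition of an azide to an alkene.

The single change between the two structures is the group on N5: the isopropyl member carries an isopropyl group there, the methyl member a methyl group. The left-hand side of each reaction has two separate molecules. One is the azide, its three nitrogens forming the chain N5, N1, N2, with a positive formal charge on N1 and a negative one on N2. The other is the alkene, whose double bond C7-C6 joins a methylene end, C7, to C6, a carbon bearing two methyl groups. The right-hand side of each reaction has one molecule, containing a ring of five atoms in the order N5, N1, N2, C6, C7, and the formal charges on N1 and N2 are gone. For both members, N5-C7 forms and N2-C6 forms. No connection between labelled atoms is lost outright: N5-N1 drops to a single bond, and C7-C6 drops to a single bond. The varied group sits directly on N5, an atom whose bonds change: on the left-hand side N5 is the end nitrogen of the azide, and on the right-hand side it is the ring nitrogen bonded to N1 and C7.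

A reaction energy is, for both members, the difference between the separate, relaxed molecules of the two sides, left-hand side subtracted from right-hand side; what is compared throughout is the electronic reaction energy at B3LYP-D3(BJ)/def2-SVP; reactants and products keep their gas-phase structures, and the solvent model is applied to these in a single-point calculation; reaction energies are ranked with their signs, the more negative being the lower, and not ranked at 1.0 kcal/mol or less apart.

Taken in the gas phase, the reaction energy is -27.7 kcal/mol in the isopropyl member's case and -29.0 kcal/mol in the methyl member's; the two differ by 1.3 kcal/mol, with the methyl member the lower.

The isopropyl member has a reaction energy of -28.6 kcal/mol in a conductor-like polarizable continuum model of toluene, the methyl member one of -29.7 kcal/mol; the difference comes to 1.1 kcal/mol, and the lower value belongs to the methyl member.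

On paper, the methyl member's reaction forwards and the isopropyl member's backwards add up to an exchange, whose energy is the methyl member's reaction energy less the isopropyl member's.

The shifts from the gas phase to the conductor-like model of toluene are -0.9 kcal/mol (the isopropyl member) and -0.7 kcal/mol (the methyl member); the difference was -1.3 kcal/mol and becomes -1.1 kcal/mol: a change of 0.2 kcal/mol.

The count for this class covers 837 pairs built from 758 reactions: a pair's difference changes by a median of 0.3 kcal/mol, against 0.5 kcal/mol for a reaction energy alone, both as sizes; in eight pairs out of ten the change is 0.7 kcal/mol or less; of 574 pairs with a lower member in the gas phase, that member is still the lower in the conductor-like model of toluene in 541, the other one in none, and the call is too close in 33; this pair was itself counted for the class.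

For a pair of the class that was not counted, take the difference in the conductor-like model of toluene to be its value in the gas phase: within 0.7 kcal/mol of that value eight times out of ten; of the 574 ranked pairs the ranking survives in 541; one reaction energy alone shifts by 0.5 kcal/mol in the median, more than the 0.3 kcal/mol of a difference but short of double; whether the continuum model is right in itself, these counts do not say.

The rule, applied to this pair, misses by 0.2 kcal/mol, within the 0.7 kcal/mol allowed; and the methyl member keeps the lower reaction energy from the gas phase to the conductor-like model of toluene.

How often such an estimate holds was counted on some computed cases of the class; for further cases it may hold less often.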